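The step is written as `C=C(C#[C-:4])[N+:6](C)=[CH2:1].[CH4:8]>>C=C(C#[C:4][CH3:8])[N:6](C)[CH3:1]`. On the left, the reacting atoms of the first partner lie at two ends of one molecule. C4 is the open end of an alkyne and carries a formal negative charge. The other alkyne carbon is attached to a vinyl carbon, and that vinyl carbon also bears N6. N6 carries a formal positive charge and a methyl group, and it is double-bonded to the methylene carbon C1. The second partner is methane, with C8 as its carbon and H8 as the one of its hydrogens that moves.

On the right, C8 has become a methyl group on the alkyne end, and the former H8 stands on C1, which is now a methyl group on N6. Reading the two sides against each other, two bonds form, C8-C4 and C1-H8, and one breaks, C8-H8. C1-N6 drops to a single bond. Both formal charges of the left side are gone from the drawn product.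

How high is the saddle point of this change, and how much does that number differ from one level of theory to another? The saddle point and the minima on both sides were optimised at B3LYP-D3(BJ)/def2-SVP, and every other level is a single point on those geometries. What follows is electronic energy at B3LYP-D3(BJ)/def2-SVP in the gas phase wherever nothing else is named, with each barrier counted from the separated molecules. For the geometry's own level, the calculation finds a 40.2 kcal/mol barrier in electronic energy above the separated molecules at B3LYP-D3(BJ)/def2-SVP in the gas phase.

What do the other levels say of the same saddle point? The first single point yields a 44.7 kcal/mol barrier in electronic energy above the separated molecules at B3LYP/def2-SVP//B3LYP-D3(BJ)/def2-SVP in the gas phase. The next brings a different functional and a different basis set, and with them a 50.2 kcal/mol barrier in electronic energy above the separated molecules at M06-2X/def2-TZVP//B3LYP-D3(BJ)/def2-SVP in the gas phase. The remaining level comes out at a 50.6 kcal/mol barrier in electronic energy above the separated molecules at ωB97M-V/def2-TZVP//B3LYP-D3(BJ)/def2-SVP in the gas phase.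

How far does each of these lie from the geometry's own level? Taking the levels in the same order, in electronic energy in the gas phase, the change from B3LYP-D3(BJ)/def2-SVP to B3LYP/def2-SVP//B3LYP-D3(BJ)/def2-SVP raises the barrier, counted from the separated molecules, by 4.5 kcal/mol. For the next one, in electronic energy in the gas phase, the change from B3LYP-D3(BJ)/def2-SVP to M06-2X/def2-TZVP//B3LYP-D3(BJ)/def2-SVP raises the barrier, counted from the separated molecules, by 10.0 kcal/mol. And for the remaining one, in electronic energy in the gas phase, the change from B3LYP-D3(BJ)/def2-SVP to ωB97M-V/def2-TZVP//B3LYP-D3(BJ)/def2-SVP raises the barrier, counted from the separated molecules, by 10.4 kcal/mol.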